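`C[C:1](=[O:9])[C:6](C(F)(F)F)=[C:4]=[O:2].[CH:3]#[CH:7]>>C[c:1]1[o:9][cH:3][cH:7][c:4](=[O:2])[c:6]1C(F)(F)F`

`CC[C:6](=[C:4]=[O:2])[C:1](C)=[O:9].[CH:3]#[CH:7]>>CC[c:6]1[c:4](=[O:2])[cH:7][cH:3][o:9][c:1]1C`

Each of the two reactions drawn here, read from left to right, is a [4+2] cycloaddition of an alpha-oxoketene with an alkyne to a 4H-pyran-4-one.

Same in both: the alkyne partner, with C3 and C7 joined by a triple bond, and the frame of the alpha-oxoketene. In the trifluoromethyl member and in the ethyl member alike, C6 carries a ketone carbon, C1, which is double-bonded to O9 and bears a methyl group. C6 is also double-bonded to the ketene carbon C4, and C4 is double-bonded to O2. Two bonds form in each reaction: O9-C3 and C4-C7. No bond breaks as drawn. C1-C6 rises to a double bond. O9-C1 drops to a single bond, C6-C4 drops to a single bond, and C3-C7 drops to a double bond. The one group that differs stands on C6: a trifluoromethyl group in the trifluoromethyl member, an ethyl group in the ethyl member. C6 takes part in neither new bond, but it is bonded directly to C4, one end of the new C4-C7 bond. Each product has a six-membered ring holding one ring oxygen. Going round that ring: O9, C3, C7, C4, C6, C1. In each product, O2 remains on C4 as a carbonyl oxygen, the methyl group remains on C1, and the varied group remains on C6.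

The energies in both media rest on the geometries optimised in the gas phase; a barrier means, for both members, the height above the separated molecules; the barriers are told in electronic energy, all of them at B3LYP-D3(BJ)/def2-SVP; which barrier is the lower is said only for gaps over 1.0 kcal/mol.

For the trifluoromethyl member the barrier in the gas phase is 15.1 kcal/mol, for the ethyl member it is 18.2 kcal/mol; between the two lies a gap of 3.1 kcal/mol, the trifluoromethyl member being the lower.

In a conductor-like polarizable continuum model of acetonitrile one finds a barrier of 17.3 kcal/mol for the trifluoromethyl member and of 20.8 kcal/mol for the ethyl member; between the two lies a gap of 3.5 kcal/mol, the trifluoromethyl member being the lower.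

The change from the gas phase to the conductor-like model of acetonitrile moves the trifluoromethyl member's barrier by +2.2 kcal/mol and the ethyl member's by +2.6 kcal/mol; with its sign, as the ethyl member's barrier less the trifluoromethyl member's, the gap reads +3.1 kcal/mol and then +3.5 kcal/mol: a move of 0.4 kcal/mol.

For the 299 pairs counted in this class, which 216 reactions make up, by size, the median move is 2.6 kcal/mol for a barrier and 0.4 kcal/mol for a gap, and eight gaps of ten move by 0.7 kcal/mol or less; 196 of the pairs have a gap that is called in the gas phase: in the conductor-like model of acetonitrile the order is kept in 170 of these, turned round in 2 and too close to call in 24; the count holds this pair too.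

For a further pair of this class, the gap in the gas phase carries over to the conductor-like model of acetonitrile as it is, within 0.7 kcal/mol in eight cases of ten; the barriers themselves move at least twice as far: 2.6 kcal/mol in the median against 0.4 kcal/mol; how true the continuum model is lies outside these numbers.

Worked on this pair: a move of 0.4 kcal/mol, within the 0.7 kcal/mol that eight of ten keep; the pair's order holds: the trifluoromethyl member has the lower barrier in the gas phase and in the conductor-like model of acetonitrile.

How often such an estimate holds was counted on some computed cases of the class; for further cases it may hold less often.

B3LYP-D3(BJ)/def2-SVP puts the gas-phase barriers too low: on the same geometries ωB97M-V/def2-TZVP gives 22.4 kcal/mol for the trifluoromethyl member and 25.0 kcal/mol for the ethyl member.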